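How high is the barrier when a rhodium hydride hands its hydrogen to an alkene held on the same metal? The step reads as follows. `[RhH:4]<-1(<-[P:3](C)(C)C)(<-[CH:5](=[CH2:1]1)CSc1oc(nn1)-c1cccc(c1)N=C=S)(<-[C-]#[O+])<-[C-]#[O+]>>[Rh:4]([C@H:5](CSc1oc(-c2cccc(c2)N=C=S)nn1)[CH3:1])(<-[C-]#[O+])(<-[C-]#[O+])<-[P:3](C)(C)C` Both energies and geometries come from OrbMol v2 (a neural network potential). Begin with the metal. In the starting complex Rh4 carries trimethylphosphine and two carbon monoxide ligands. Rh4 also bears H4 and holds the alkene C5-C1 side-on. C5 carries a methylene group, and a sulfur links that group to a five-membered aromatic ring with one oxygen and two nitrogens. This ring in turn carries a benzene ring with an isothiocyanate group in the meta position. What happens here is an insertion of an alkene into a rhodium-hydrogen bond that gives the branched alkyl. As drawn, C1-H4 forms, and Rh4-H4 and Rh4-C1 break. In the final form C5 is a stereocentre attached to Rh4, and C1 has become a methyl group. Only Rh4, H4, C1 and C5 take part in the bond changes, while the sulfur chain, both rings and the isothiocyanate group pass through the step untouched.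

The drawing leaves several matters open. Does the alkene already lie in line with the hydride, or must it turn first? The alkene starts turned across the bond from Rh4 to H4 and must line up on the way. How far has H4 travelled by the top of the barrier? In the starting form Rh4-H4 is 1.56 Å, at the top of the barrier 1.62 Å, and C1-H4 moves from 1.62 Å at the top of the barrier to 1.09 Å in the final form. Does C1 still hold on to the metal at that point? Rh4-C1 reads 2.23 Å at the top of the barrier, and Rh4-C5 reads 2.13 Å at the top of the barrier. What becomes of the alkene link itself? C5-C1 runs from 1.40 Å through 1.43 Å at the top of the barrier to 1.53 Å. What shape does the group of reacting atoms take at the summit? The angle C5-Rh4-H4 is 78° at the top of the barrier, and at the top of the barrier the angle Rh4-H4-C1 comes to 87°. Does the phosphine respond to the event? Rh4-P3 moves from 2.35 Å in the starting form to 2.31 Å at the top of the barrier.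

The energies need their terms stated first. OrbMol v2 aims to copy ωB97M-V/def2-TZVPD; a small network trained at that level on like steps corrected the electronic energies. Electronic energies include no zero-point energy, while a hydrogen moves in this step. Barriers count from the starting form, in gas-phase electronic energy. On these terms the insertion faces a 16.9 kcal/mol barrier. The barrier comes from one initial conformer. Forms with the ligands rearranged were not computed. The step ends 6.2 kcal/mol below its start, which leaves an activation barrier of 23.1 kcal/mol for the way back. The remaining steps of the cycle were not calculated.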